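Start with which groups sit on the reacting atoms in this reaction: `Fc1cc(F)cc([C:1]2=[CH:5][C@@H:3]3O[C@H:8]2[CH:2]=[CH:7]3)c1>>Fc1cc(F)cc(-[c:1]2[cH:5][cH:3]o[cH:8]2)c1.[CH:7]#[CH:2]`. C1 carries a phenyl ring with two fluorine atoms, each meta to the ring carbon joined to C1. C5, C3, C8, C2 and C7 each carry one hydrogen. The oxygen atom is bonded to both C3 and C8. The step drawn here, read from left to right, is a retro-Diels-Alder loss of an alkyne from a 7-oxanorbornadiene to a furan.

What does the skeleton look like? C3 and C8 are the two bridgeheads, and three bridges span them: the oxygen atom, the pair C5 and C1 joined by a double bond, and the pair C7 and C2 joined by a double bond. Count around the carbons and you find a six-membered ring of C1, C5, C3, C7, C2 and C8, and two five-membered rings that share the oxygen. The aryl group stands on C1, the alkene carbon bonded to C8. C5, its neighbour, is bonded to C3. The other bridge bears hydrogens alone.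

Which bonds change? Two carbon-carbon single bonds break, C3-C7 and C8-C2, and these are the two links that tie the bridge of C7 and C2 to the bridgeheads. No new bond forms between atoms that were apart. The remaining changes are changes of order: C3-C5 rises to a double bond, C1-C8 rises to a double bond, C5-C1 drops to a single bond, and C2-C7 rises to a triple bond. What is new, then? The five-membered ring holding the oxygen, C3, C5, C1 and C8 is now a furan, with C3 and C8 each bearing its hydrogen and the oxygen, and C1 bearing the aryl group. C2 and C7 are now a separate acetylene, each with its one hydrogen.

Gas phase, electronic energies, barriers from the reactant at its lowest located minimum; the geometries come from B3LYP-D3(BJ)/def2-SVP. At B3LYP/def2-SVP this step's barrier is 37.1 kcal/mol, at B3LYP-D3(BJ)/def2-SVP 36.8 kcal/mol: a move by -0.3 kcal/mol. In its class, 153 steps computed alike, the same change comes to -0.1 kcal/mol in the median and to between -0.5 kcal/mol and +0.7 kcal/mol in eight of ten: this step lies inside that span. A small median move, -0.1 kcal/mol: on a next step of this class computed alike allow for 0.8 kcal/mol around the barrier at B3LYP/def2-SVP with the median added: so near the sum came to the barrier at B3LYP-D3(BJ)/def2-SVP in eight of ten or more of these steps. For this step too the sum came within the allowance: 37.0 kcal/mol, 0.2 kcal/mol from its barrier at B3LYP-D3(BJ)/def2-SVP.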